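`CC[C@@:5]1(C(C)(C)C)[CH2:7][C:9](=O)[O:8]1`

The bonds at stake are C7-C5, O8-C9, C7-C9 and C5-O8, labelled in `CC[C@@:5]1(C(C)(C)C)[CH2:7][C:9](=O)[O:8]1>>CC[C:5](C(C)(C)C)=[O:8].O=[C:9]=[CH2:7]`. As drawn, from left to right, this step is a [2+2] cycloreversion of a beta-lactone to a ketene and a carbonyl compound.

The reactant `CC[C@@:5]1(C(C)(C)C)[CH2:7][C:9](=O)[O:8]1` holds a four-membered ring of C5, C7, C9 and O8. C5 is a quaternary stereocentre: besides its ring bonds to O8 and C7, it bears an ethyl group and a tert-butyl group. C7 is a methylene carbon with two hydrogens, joined to C5 and C9. C9 is the carbonyl carbon of the lactone: it bears an exocyclic oxygen through a double bond, and its single bond to O8 closes the ring. O8 is the ring oxygen, bonded to C5 and C9 alone. Neither C7 nor C9 carries a substituent, so all the substitution on the ring stands on C5.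

Two bonds of the ring break: C7-C5, which separates the methylene carbon from the quaternary carbon, and O8-C9, which separates the ring oxygen from the carbonyl carbon. These two bonds lie opposite each other in the ring, so the ring opens into two fragments, one holding C5 and O8, the other holding C7 and C9. C5-O8 rises to a double bond, and C7-C9 rises to a double bond. The new molecules are `CC[C:5](=[O:8])C(C)(C)C`, a ketone in which C5 bears the ethyl group, the tert-butyl group and a double bond to O8, and `[CH2:7]=[C:9]=O`, in which C9 keeps its oxygen and has a double bond to C7. C5 is no longer a stereocentre.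

On geometries from B3LYP-D3(BJ)/def2-SVP throughout: electronic energies in the gas phase, with barriers from the reactant at its lowest located minimum. Between B3LYP-D3(BJ)/def2-SVP and ωB97M-V/def2-TZVP this step's barrier moves by +4.8 kcal/mol: from 51.3 kcal/mol to 56.1 kcal/mol. The class's own record, 161 steps computed alike: a median move of +5.4 kcal/mol, eight of ten from +3.5 kcal/mol to +7.9 kcal/mol: this step lies inside that span. In eight of ten or more of these steps the class's median, added to the barrier at B3LYP-D3(BJ)/def2-SVP, gave the barrier at ωB97M-V/def2-TZVP to within 2.5 kcal/mol: on a next step of the class computed alike allow for that much. On this step itself 51.3 kcal/mol with the median added gives 56.7 kcal/mol, 0.6 kcal/mol from the 56.1 kcal/mol at ωB97M-V/def2-TZVP: within that allowance.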